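A: Start from the drawing, `O=C/[CH:4]=[CH:7]/[O:8][CH2:6][CH:3]=[CH2:9]`. An aldehyde group sits on C4, and C4 is doubly bonded to C7. C7 carries the ether oxygen O8. O8 is bonded to the methylene C6, C6 to C3, and C3 is doubly bonded to the terminal methylene C9.

B: And the product?

A: `O=C[C@H:4]([CH2:9][CH:3]=[CH2:6])[CH:7]=[O:8]`. C4 now bears two aldehyde groups and an allyl chain that is attached through C9. The whole change is `O=C/[CH:4]=[CH:7]/[O:8][CH2:6][CH:3]=[CH2:9]>>O=C[C@H:4]([CH2:9][CH:3]=[CH2:6])[CH:7]=[O:8]`.

B: Then list the bonds.

A: C4-C9 forms. O8-C6 breaks. C7-O8 rises to a double bond, and so does C6-C3. C4-C7 drops to a single bond, and so does C3-C9.

B: Count the atoms that take part: C4, C7, O8, C6, C3, C9. What ring do they make at the saddle point?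

A: The reacting atoms form a ring of six atoms there, and the optimised structure has it as a boat, with the aldehyde group on C4 s-trans to the reacting C4-C7 double bond.

B: Three things are open for me. Where on the path does the transition state lie? How high is it? And do the two sigma bonds change together or one after the other?

A: Two conventions, then we walk the path. For the energies, unless something else is named, an energy here is an electronic energy at B3LYP-D3(BJ)/def2-SVP in the gas phase, and a barrier is counted from the minimum at the reactant end of the path. For the bonds, bond orders are Wiberg bond orders in the IAO basis and charges are IAO charges.

B: Go to the top of the profile. I want the carbon-carbon contact and the carbon-oxygen bond side by side.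

A: That point is the saddle point itself: 42% into the stretch of the path in which the bonds change, the electronic energy at B3LYP-D3(BJ)/def2-SVP in the gas phase stands at 32.0 kcal/mol above the minimum at the reactant end of the path; C4-C9 is 2.42 Å long (bond order 0.27), O8-C6 is 2.05 Å long (0.33).

B: So that is the place of the transition state. State the height as a barrier, and is there a second level for it?

A: The path's own level yields a barrier of 32.0 kcal/mol in electronic energy above the minimum at the reactant end of the path at B3LYP-D3(BJ)/def2-SVP in the gas phase. A single-point energy on the same geometry comes out as a barrier of 37.7 kcal/mol in electronic energy above the minimum at the reactant end of the path at ωB97M-V/def2-TZVP//B3LYP-D3(BJ)/def2-SVP in the gas phase.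

B: Now the sequence. Which of the two sigma bonds moves first?

A: In the calculation, along the path O8-C6 changes before C4-C9.

B: Is there a resting place between the two changes, or is it one continuous event?

A: On that question, along the path the bonds change in one stage.

B: Then take me to the product end of the stretch. What I want to see there is the distance between O8 and C6, the length of the new carbon-carbon link, and the energy that remains.

A: Close to the end of the stretch, 99% into the stretch of the path in which the bonds change, the electronic energy at B3LYP-D3(BJ)/def2-SVP in the gas phase stands at 8.3 kcal/mol above the minimum at the reactant end of the path; C4-C9 is 1.66 Å long (bond order 0.88), O8-C6 is 2.55 Å long (0.02).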